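`[Cl:8][C:7][Cl:5].CC(C)(c1ccc(Br)cc1)[C:1]#[CH:9]>>CC(C)(c1ccc(Br)cc1)[C:1]1=[CH:9][C:7]1([Cl:8])[Cl:5]`

`[Cl:8][C:7][Cl:5].COC(=O)OC(C)(C)[C:1]#[CH:9]>>COC(=O)OC(C)(C)[C:1]1=[CH:9][C:7]1([Cl:8])[Cl:5]`

One class holds both reactions shown: taken from left to right as drawn, either one is an addition of a singlet carbene to an alkyne (a cyclopropene forms).

Single change between the two structures: the 4-bromophenyl member has a 4-bromophenyl group where the methoxycarbonyloxy member has a methoxycarbonyloxy group. On the left-hand side of each reaction stand two molecules: the carbene, with C7 bonded to Cl5 and Cl8, and a terminal alkyne, with its triple bond between C1 and C9 and its hydrogen on C9. On the right-hand side stands one molecule. It holds a three-membered ring with one double bond in it.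

New on the right-hand side, in both members: the bonds C7-C9 and C7-C1. Two bonds form, and C7 closes the ring with C1 and C9. No drawn bond is gone outright, but C9-C1, a triple bond on the left-hand side, is a double bond on the right-hand side.

Now the position of the group. C1 is bonded to a carbon that carries two methyl groups, and the changed group is bonded to that same carbon. In the 4-bromophenyl member, the attachment is through a carbon of the benzene ring, with the bromine para to it. In the methoxycarbonyloxy member, the attachment is through an oxygen, with the carbonyl carbon and the methoxy group further off. That puts the group on the carbon next to C1, on each side of the arrow.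

Only the level changes; the reaction energies stay electronic and in the gas phase; structures are not part of the comparison: reactants and products are those optimised at B3LYP-D3(BJ)/def2-SVP for both levels; either member's reaction energy is a difference between the separate, relaxed molecules of the two sides: right-hand side less left-hand side; reaction energies are ranked with their signs, the more negative being the lower, and not ranked at 1.0 kcal/mol or less apart.

The 4-bromophenyl member's reaction energy at B3LYP/def2-SVP amounts to -66.6 kcal/mol, the methoxycarbonyloxy member's to -68.0 kcal/mol, so that the methoxycarbonyloxy member lies 1.4 kcal/mol lower.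

Taken at B3LYP-D3(BJ)/def2-SVP, the reaction energy is -74.1 kcal/mol in the 4-bromophenyl member's case and -75.6 kcal/mol in the methoxycarbonyloxy member's; the two differ by 1.5 kcal/mol, with the methoxycarbonyloxy member the lower.

The methoxycarbonyloxy member's reaction energy less the 4-bromophenyl member's equals the energy of an exchange on paper, in which the methoxycarbonyloxy member's reaction runs forwards and the 4-bromophenyl member's backwards.

On going from B3LYP/def2-SVP to B3LYP-D3(BJ)/def2-SVP the reaction energy of the 4-bromophenyl member shifts by -7.5 kcal/mol, the one of the methoxycarbonyloxy member by -7.6 kcal/mol; the difference reads -1.4 kcal/mol at B3LYP/def2-SVP and -1.5 kcal/mol at B3LYP-D3(BJ)/def2-SVP and so changes by 0.1 kcal/mol.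

From 147 reactions of this class 249 pairs were formed and counted: a reaction energy shifts by 4.6 kcal/mol in the median, a difference by 0.3 kcal/mol (sizes only); eight in ten differences change by 0.8 kcal/mol at most; 67 pairs can be ranked at B3LYP/def2-SVP, and at B3LYP-D3(BJ)/def2-SVP the ranking is unchanged in 54, reversed in 1 and lost, as too close, in 12; this pair was itself counted for the class.

Looking ahead to the next pair of this class, the difference at B3LYP/def2-SVP serves as the estimate at B3LYP-D3(BJ)/def2-SVP, to within 0.8 kcal/mol eight times out of ten; in 54 of the 67 ranked pairs the lower member stays the same; a difference changes by 0.3 kcal/mol in the median, a reaction energy on its own shifts by 4.6 kcal/mol: at least twice as much; what is measured is the change of level, not the error of either level.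

Carried over unchanged, this pair's difference would be off by 0.1 kcal/mol, within the 0.8 kcal/mol allowed; at B3LYP/def2-SVP as at B3LYP-D3(BJ)/def2-SVP, the lower reaction energy belongs to the methoxycarbonyloxy member.

How often such an estimate holds was counted on some computed cases of the class; for further cases it may hold less often.

With the geometries unchanged, a better level, ωB97M-V/def2-TZVP, gives reaction energies of -67.9 kcal/mol for the 4-bromophenyl member and -69.2 kcal/mol for the methoxycarbonyloxy member.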